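The bonds to be made and broken can be read from the reaction as drawn, `CC(=O)OCC[C:5]#[CH:2].C1CO[BH:1]O1>>CC(=O)OCC/[CH:5]=[CH:2]/[B:1]1OCCO1`: C2-B1 forms, C5-H1 forms and B1-H1 breaks. In `[CH:2]#[C:5]CCOC(C)=O`, C2 is the end carbon of the triple bond and bears its own hydrogen, while C5 carries two methylene groups that lead to the ester group. In `[BH:1]1OCCO1`, B1 bears H1 and two oxygens, in a five-membered ring closed by two methylene groups. In the product, B1 is bonded to C2 and the former H1 to C5, and C2-C5 is drawn as a double bond where the alkyne has a triple bond. The ester group is drawn alike on both sides. As drawn, from left to right, this step is a hydroboration of an alkyne by a free monomeric borane, boron and hydrogen adding to one side over four centres.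

The saddle point and the minima on both sides were optimised at B3LYP-D3(BJ)/def2-SVP, and every other level in this discussion is a single point on those structures. The case is narrow: one saddle point, several levels, and no ruling on which of them is right. How high does the barrier stand for this saddle point? How far does the number differ from level to level? The setting, unless another is named: electronic energy, B3LYP-D3(BJ)/def2-SVP, the gas phase, with a barrier measured from the separated molecules.

For the structures as optimised, the calculation finds a barrier that comes to 29.6 kcal/mol above the separated molecules, in electronic energy at B3LYP-D3(BJ)/def2-SVP in the gas phase. A single point with the same functional and another basis set yields a barrier that comes to 35.8 kcal/mol above the separated molecules, in electronic energy at B3LYP-D3(BJ)/def2-TZVP//B3LYP-D3(BJ)/def2-SVP in the gas phase. A second functional enters with two basis sets, and the first of these gives a barrier that comes to 33.8 kcal/mol above the separated molecules, in electronic energy at M06-2X/6-311+G(d,p)//B3LYP-D3(BJ)/def2-SVP in the gas phase. Its other basis set gives a barrier that comes to 34.6 kcal/mol above the separated molecules, in electronic energy at M06-2X/def2-TZVP//B3LYP-D3(BJ)/def2-SVP in the gas phase. A third functional brings a barrier that comes to 32.9 kcal/mol above the separated molecules, in electronic energy at ωB97M-V/def2-TZVP//B3LYP-D3(BJ)/def2-SVP in the gas phase. The remaining level returns to the basis set of the optimisation under a fourth functional, with a barrier that comes to 28.1 kcal/mol above the separated molecules, in electronic energy at ωB97X-D/def2-SVP//B3LYP-D3(BJ)/def2-SVP in the gas phase.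

Now the reaction energies, in the same order of levels. For the passage from alkyne and borane to the product, the calculation arrives at a -53.6 kcal/mol reaction energy between the separate, relaxed molecules of the two sides, in electronic energy at B3LYP-D3(BJ)/def2-SVP in the gas phase. The same functional with the other basis set yields a -47.8 kcal/mol reaction energy between the separate, relaxed molecules of the two sides, in electronic energy at B3LYP-D3(BJ)/def2-TZVP//B3LYP-D3(BJ)/def2-SVP in the gas phase. The second functional contributes a -47.8 kcal/mol reaction energy between the separate, relaxed molecules of the two sides, in electronic energy at M06-2X/6-311+G(d,p)//B3LYP-D3(BJ)/def2-SVP in the gas phase and a -46.6 kcal/mol reaction energy between the separate, relaxed molecules of the two sides, in electronic energy at M06-2X/def2-TZVP//B3LYP-D3(BJ)/def2-SVP in the gas phase. The remaining two levels give a -48.9 kcal/mol reaction energy between the separate, relaxed molecules of the two sides, in electronic energy at ωB97M-V/def2-TZVP//B3LYP-D3(BJ)/def2-SVP in the gas phase and a -55.0 kcal/mol reaction energy between the separate, relaxed molecules of the two sides, in electronic energy at ωB97X-D/def2-SVP//B3LYP-D3(BJ)/def2-SVP in the gas phase.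

What separates each barrier from the one at the level of the optimisation? With the same functional, from B3LYP-D3(BJ)/def2-SVP to B3LYP-D3(BJ)/def2-TZVP//B3LYP-D3(BJ)/def2-SVP the barrier, counted from the separated molecules, rises by 6.2 kcal/mol; both barriers are in electronic energy in the gas phase. With the second functional, from B3LYP-D3(BJ)/def2-SVP to M06-2X/6-311+G(d,p)//B3LYP-D3(BJ)/def2-SVP the barrier, counted from the separated molecules, rises by 4.2 kcal/mol; both barriers are in electronic energy in the gas phase. With its other basis set, from B3LYP-D3(BJ)/def2-SVP to M06-2X/def2-TZVP//B3LYP-D3(BJ)/def2-SVP the barrier, counted from the separated molecules, rises by 5.0 kcal/mol; both barriers are in electronic energy in the gas phase. For the third functional, from B3LYP-D3(BJ)/def2-SVP to ωB97M-V/def2-TZVP//B3LYP-D3(BJ)/def2-SVP the barrier, counted from the separated molecules, rises by 3.3 kcal/mol; both barriers are in electronic energy in the gas phase. For the fourth, from B3LYP-D3(BJ)/def2-SVP to ωB97X-D/def2-SVP//B3LYP-D3(BJ)/def2-SVP the barrier, counted from the separated molecules, falls by 1.5 kcal/mol; both barriers are in electronic energy in the gas phase.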